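In this series one position changes, and it lies directly on a reacting atom. The case is drawn here for the 4-pyridyl member: `C[CH:4]=[N+:3]=[N-:5].c1cc([C:1]#[CH:9])ccn1>>C[C@@H:4]1[N:3]=[N:5][C:1](c2ccncc2)=[CH:9]1`. The diazo partner, `C[CH:4]=[N+:3]=[N-:5]`, is common to all five members: its C4 carries a methyl group and one hydrogen, N3 stands in the middle of the chain, and N5 is the terminal nitrogen. In the alkyne, `[CH:9]#[C:1]c1ccncc1`, the terminal carbon C9 bears hydrogen and the inner carbon C1 bears the group that varies.

All members share the same bond changes. Two bonds form, C4-C9 and N5-C1, and the reacting atoms form a ring of five atoms at the transition state. In the drawn product, `C[C@H:4]1[CH:9]=[C:1](c2ccncc2)[N:5]=[N:3]1`, C4-N3 drops to a single bond and C9-C1 drops to a double bond.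

As drawn, the five groups on C1 fall into two sets. The 4-pyridyl and oxazol-2-yl groups are rings joined to C1 through a ring carbon. In `[CH:9]#[C:1]c1ncco1` that carbon stands between the ring oxygen and the ring nitrogen, and in the 4-pyridyl group it lies across the ring from the nitrogen. The dimethoxymethyl, difluoromethyl and isobutyl groups join through a saturated carbon: `[CH:9]#[C:1]C(OC)OC` has two oxygens on it, `[CH:9]#[C:1]C(F)F` has two fluorines, and in `[CH:9]#[C:1]CC(C)C` it is a methylene carrying the branched end. Every group stands on the carbon that takes N5, next to C9, the carbon that takes C4.

How high is the climb for each group, and what changes along with it? The setting, unless another is named: electronic energy, ωB97M-V/def2-TZVP//B3LYP-D3(BJ)/def2-SVP, the gas phase, with a barrier measured from the separated molecules. For the five alkynes, in rising order of the barrier in electronic energy above the separated molecules at ωB97M-V/def2-TZVP//B3LYP-D3(BJ)/def2-SVP in the gas phase: the difluoromethyl member, 10.1 kcal/mol; the oxazol-2-yl member, 11.6 kcal/mol, and the 4-pyridyl member, 12.5 kcal/mol, and the dimethoxymethyl member, 12.5 kcal/mol, about the same; the isobutyl member, 14.8 kcal/mol. The spread comes to a range of 4.7 kcal/mol between the lowest and the highest value of the barrier in electronic energy above the separated molecules at ωB97M-V/def2-TZVP//B3LYP-D3(BJ)/def2-SVP in the gas phase in the series.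

For what comes next, the charges are IAO charges and the bond orders are of Wiberg's kind, in the IAO basis, at B3LYP-D3(BJ)/def2-SVP. How far along the path does the saddle point lie? The transition state is early in all five members. The two new bonds can then be read one at a time. For the bond between the two carbons, in rising order of the length of C4-C9 at the transition state: the 4-pyridyl member, 2.17 Å, and the oxazol-2-yl member, 2.17 Å, about the same; the difluoromethyl member, 2.23 Å, and the isobutyl member, 2.23 Å, and the dimethoxymethyl member, 2.24 Å, about the same. For the bond to nitrogen, in rising order of the length of N5-C1 at the transition state: the dimethoxymethyl member, 2.37 Å, and the isobutyl member, 2.39 Å, and the difluoromethyl member, 2.40 Å, about the same; the oxazol-2-yl member, 2.53 Å, and the 4-pyridyl member, 2.55 Å, about the same. Which of the two new bonds has come further in the members with a ring on C1? In the calculation, at the transition state of the 4-pyridyl member, C4-C9 is further along than N5-C1, and C4-C9 is further along than N5-C1 at the transition state of the oxazol-2-yl member.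

Does the N5-C1 distance go along with the barrier here?

Among the five members, in two of the four pairs that differ in both, the lower barrier in electronic energy above the separated molecules at ωB97M-V/def2-TZVP//B3LYP-D3(BJ)/def2-SVP in the gas phase goes with the shorter N5-C1 distance at the transition state, in the other two with the longer: the two do not go one way together; in three further pairs the barrier differs though that distance does not.

Now the charge on C9, the terminal alkyne carbon. The saddle points carry -0.22 e on C9 at the transition state of the 4-pyridyl member, -0.23 e on C9 at the transition state of the dimethoxymethyl member and -0.20 e on C9 at the transition state of the difluoromethyl member. The remaining two carry -0.27 e on C9 at the transition state of the isobutyl member and -0.20 e on C9 at the transition state of the oxazol-2-yl member.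

Does this charge go along with the barrier?

Among the five members, in every pair that differs in both, the lower barrier in electronic energy above the separated molecules at ωB97M-V/def2-TZVP//B3LYP-D3(BJ)/def2-SVP in the gas phase goes with the less negative charge on C9 at the transition state; in two further pairs the barrier differs though that charge does not.

For the neighbouring carbon, in rising order of the charge on C1 at the transition state: the difluoromethyl member, -0.11 e; the dimethoxymethyl member, -0.08 e, and the oxazol-2-yl member, -0.08 e, and the 4-pyridyl member, -0.07 e, and the isobutyl member, -0.06 e, about the same.

The last quantity to set beside the barriers is the reaction energy of each member. The calculation assigns a reaction energy for the 4-pyridyl member of -60.1 kcal/mol in electronic energy between the separate, relaxed molecules of the two sides at ωB97M-V/def2-TZVP//B3LYP-D3(BJ)/def2-SVP in the gas phase. Beside it stands a reaction energy for the dimethoxymethyl member of -60.5 kcal/mol in electronic energy between the separate, relaxed molecules of the two sides at ωB97M-V/def2-TZVP//B3LYP-D3(BJ)/def2-SVP in the gas phase. Then comes a reaction energy for the difluoromethyl member of -62.6 kcal/mol in electronic energy between the separate, relaxed molecules of the two sides at ωB97M-V/def2-TZVP//B3LYP-D3(BJ)/def2-SVP in the gas phase. Next stands a reaction energy for the isobutyl member of -59.2 kcal/mol in electronic energy between the separate, relaxed molecules of the two sides at ωB97M-V/def2-TZVP//B3LYP-D3(BJ)/def2-SVP in the gas phase. There is also a reaction energy for the oxazol-2-yl member of -61.8 kcal/mol in electronic energy between the separate, relaxed molecules of the two sides at ωB97M-V/def2-TZVP//B3LYP-D3(BJ)/def2-SVP in the gas phase.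

Does the reaction energy go along with the barrier?

Among the five members, in every pair that differs in both, the lower barrier in electronic energy above the separated molecules at ωB97M-V/def2-TZVP//B3LYP-D3(BJ)/def2-SVP in the gas phase goes with the lower reaction energy between the separate, relaxed molecules of the two sides; in two further pairs the barrier differs though the reaction energy does not.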